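`C[Si](C)(C)[C:4]1=[CH:1][C@H:6]2[C:7](=O)[O:3][C@@H:8]1[CH:2]=[CH:11]2`

What has to happen at C6-C7 and at C8-O3? Read the drawing with me: `C[Si](C)(C)[C:4]1=[CH:1][C@H:6]2[C:7](=O)[O:3][C@@H:8]1[CH:2]=[CH:11]2>>C[Si](C)(C)[c:4]1[cH:1][cH:6][cH:11][cH:2][cH:8]1.O=[C:7]=[O:3]`. As drawn, from left to right, this step is a retro-Diels-Alder loss of carbon dioxide from the bicyclic adduct of a 2-pyrone and an alkyne.

What do you have on the left? One molecule, a bicycle whose six-membered carbon ring carries a lactone bridge across it. The bridge runs from C6 through the carbonyl carbon C7 and the ring oxygen O3 to C8, and C7 also carries its carbonyl oxygen. C6 and C8 each bear one hydrogen. Two carbon-carbon double bonds stand in the ring, C1-C4 and C11-C2; C4, the neighbour of C8, bears the trimethylsilyl group, and C1, the neighbour of C6, bears a hydrogen. And on the right? Two molecules: trimethylsilylbenzene and carbon dioxide. Which bonds are gone? C6-C7 and C8-O3, the two that tied the bridge to the ring. Which are new? You find no bond between atoms that were apart on the left. O3-C7 rises to a double bond, and C7 with its two oxygens stands free as carbon dioxide. C6-C1, C6-C11, C4-C8 and C8-C2 gain double-bond character in the benzene ring, and C1-C4 and C11-C2 stand in that same ring as its other two bonds.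

Electronic energies in the gas phase are used throughout; one set of geometries, optimised at B3LYP-D3(BJ)/def2-SVP, serves both levels; each reaction energy is taken between the separate, relaxed molecules of the two sides. The reaction energy of this step is -45.6 kcal/mol at B3LYP-D3(BJ)/def2-SVP, -41.2 kcal/mol at ωB97M-V/def2-TZVP: the reaction energy shifts by +4.4 kcal/mol. Over 367 counted steps of this class, the same change of level shifts the reaction energy by +3.6 kcal/mol in the median, by +3.0 kcal/mol to +4.4 kcal/mol in eight of ten; among those counted, this step lies at the upper end of that span. For a further step in this class, the class's rule gives its reaction energy at ωB97M-V/def2-TZVP as the one at B3LYP-D3(BJ)/def2-SVP plus 3.6 kcal/mol; the margin is 0.8 kcal/mol, that span's farthest reach from its median; the margin is on the shift between the two levels alone, not on how accurate either level is. On this step: -45.6 kcal/mol plus 3.6 kcal/mol gives -42.0 kcal/mol; the value computed at ωB97M-V/def2-TZVP is -41.2 kcal/mol; 0.8 kcal/mol apart, inside the margin.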